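Which bonds have to be made and broken in the step `CC(=O)[N-:8][N+:6](C)=[CH2:2].CC[C:7]#[CH:1]>>CC[C:7]1=[CH:1][CH2:2][N:6](C)[N:8]1C(C)=O`, and how does its barrier stand among the steps of its class?

As drawn, from left to right, this step is a 1,3-dipolar cycloaddition of an azomethine imine to an alkyne.

Two bonds have to be made: C2-C1 and N8-C7. Nothing has to be broken outright. C2-N6 drops to a single bond, and C1-C7 drops from a triple bond to a double bond.

The azomethine imine holds its reacting atoms in a chain of three: C2, N6 and N8. C2 is a methylene end, with two hydrogens and a double bond to N6. N6, the middle atom, bears a methyl group and the formal positive charge. N8 is joined to N6 by a single bond, bears the formal negative charge and carries an acetyl group through the carbonyl carbon. The two formal charges cancel, and the molecule is neutral overall.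

The alkyne is a terminal one with four carbons. C1 is its end carbon and bears one hydrogen; C7 is the inner alkyne carbon and bears an ethyl group. The two alkyne carbons therefore differ, and the reaction as drawn pairs them in one specific way: the methylene end C2 with the hydrogen-bearing C1, and N8 with the ethyl-bearing C7.

The product holds a new five-membered ring with two adjacent nitrogens and one carbon-carbon double bond. C2 is now a ring methylene, N6 is a neutral ring nitrogen with its methyl group, and N8 is a neutral ring nitrogen with its acetyl group. C1 still bears its hydrogen, and C7 its ethyl group.

Both barriers are electronic energies in the gas phase, counted from the separated molecules, on geometries from B3LYP-D3(BJ)/def2-SVP.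

At B3LYP-D3(BJ)/def2-SVP this step's barrier is 8.1 kcal/mol, at B3LYP-D3(BJ)/def2-TZVP 11.5 kcal/mol: a move by +3.4 kcal/mol.

The 53 steps of its class computed alike show +3.3 kcal/mol in the median for that change, eight of ten between +2.9 kcal/mol and +4.3 kcal/mol: this step lies inside that span.

In eight of ten or more of these steps the class's median, added to the barrier at B3LYP-D3(BJ)/def2-SVP, gave the barrier at B3LYP-D3(BJ)/def2-TZVP to within 1.0 kcal/mol: on a next step of the class computed alike allow for that much.

Tried on this step: 11.4 kcal/mol expected, 11.5 kcal/mol found at B3LYP-D3(BJ)/def2-TZVP: off by 0.1 kcal/mol, inside the allowance.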